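The bonds to be made and broken are named by the atom labels of the reaction as drawn, `C/[N+:8]([CH2-:3])=[CH:2]\C#N.C/[CH:1]=[CH:5]/C#N>>C[N:8]1[CH2:3][C@H:1](C)[C@@H:5](C#N)[C@H:2]1C#N`. As drawn, from left to right, this step is a 1,3-dipolar cycloaddition of an azomethine ylide to an alkene.

Two bonds form, C2-C5 and C3-C1. No pair of atoms bonded on the left stands unbonded on the right. On the left stand two molecules. The azomethine ylide `[CH2-:3]/[N+:8](C)=[CH:2]/C#N` has the positive formal charge on its nitrogen N8 and the negative formal charge on C3, a methylene end. N8 is drawn double to C2, which bears a cyano group and one hydrogen. The alkene `C/[CH:1]=[CH:5]/C#N` has its double bond between C1 and C5, with a methyl group on C1 and a cyano group on C5, drawn trans across that bond. On the right stands one neutral molecule, `C[C@H:1]1[CH2:3][N:8](C)[C@H:2](C#N)[C@@H:5]1C#N`, built on a saturated five-membered ring with one nitrogen in it. C1-C5 drops to a single bond, and N8 is joined to C2 by a single bond on this side. The new C2-C5 bond links the two carbons that bear cyano groups, and the new C3-C1 bond links the methylene carbon to the carbon that bears the methyl group. C1, C5 and C2 are each drawn as stereocentres in the product.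

The class is one in which two molecules become one; both reaction energies are differences between the separate, relaxed molecules of the two sides, product side less reactant side; the geometries, the harmonic frequencies and the energies all come from one level, B3LYP-D3(BJ)/def2-SVP in the gas phase. The electronic reaction energy of this step, -51.8 kcal/mol, becomes -46.7 kcal/mol with zero-point energy: the correction amounts to +5.1 kcal/mol. Joining two molecules into one turns part of their free motion into vibrations; each vibration holds zero-point energy even at absolute zero, and the product side carries more of that energy. Over all 22,029 computed steps in which two molecules become one, whatever their class, none larger than 28 non-hydrogen atoms, the middle one of the corrections is +4.5 kcal/mol; four in five stay between +3.4 kcal/mol and +5.6 kcal/mol; for a step whose class is not counted, that gives: electronic reaction energy plus 4.5 kcal/mol, margin 1.1 kcal/mol. That margin comes from the classes counted, most of them cycloadditions, and holds less often outside them. In this class by itself 449 steps are counted: a median correction of +5.2 kcal/mol, with four in five from +4.6 kcal/mol to +6.3 kcal/mol; the step told here stands inside that range. To estimate the reaction energy with zero-point energy of a further step of this class, add 5.2 kcal/mol to its electronic reaction energy and allow 1.1 kcal/mol (how far that range reaches from its median); neither margin says how accurate a reaction energy is at this level: each measures the spread of the correction. Worked on this step, the rule by the count of molecules gives -47.3 kcal/mol; computed: -46.7 kcal/mol; 0.6 kcal/mol apart, inside the count's margin of 1.1 kcal/mol. By the class's rule the estimate is -51.8 kcal/mol plus 5.2 kcal/mol, or -46.6 kcal/mol: a gap of 0.1 kcal/mol to the computed -46.7 kcal/mol, inside that rule's margin of 1.1 kcal/mol; the nearer estimate is the class's. B3LYP-D3(BJ)/def2-SVP puts this step's electronic reaction energy too high: on the same geometries ωB97M-V/def2-TZVP gives -60.3 kcal/mol.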